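In `C/[CH:8]=[CH:6]/N.N[C:5](=O)[CH3:9]>>C[C@@H:8]([C:5](N)=O)[C@@H:6](N)[CH3:9]`, which bonds have to change, and how far does the barrier of this step depend on the kind of calculation?

The bonds to make are C9-C6 and C5-C8, and the bond to break is C9-C5. What is called its class here: steps of two public data sets, computed anew, whose bonds form, break and change in order between the same elements and in the same pattern as this one's.

Take the two molecules in turn. The enamine `C/[CH:8]=[CH:6]/N` is a chain of three carbons with an amino group at one end: C8 and C6 are joined by a double bond, C8 bears a methyl group and one hydrogen, and C6 bears the amino group and one hydrogen. The other molecule, `[CH3:9][C:5](N)=O`, is acetamide. Its carbonyl carbon C5 bears the oxygen, the amide nitrogen and the methyl carbon C9. Neither molecule holds a ring or a formal charge.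

The single bond between the carbonyl carbon and the methyl carbon is the one that opens here, and its two ends add across the double bond of the enamine. C9-C5 breaks. C9-C6 forms, which places the methyl carbon on the carbon that bears the amino group. C5-C8 forms, which places the carbonyl carbon on the carbon that bears the methyl group. C6-C8 drops to a single bond. All of this happens in the same step, and no hydrogen changes its carbon. At the saddle point C5, C8, C6 and C9 form a ring of four atoms.

In the product, `[CH3:9][C@H:6](N)[C@@H:8](C)[C:5](N)=O`, C6 now bears a methyl group beside its amino group, and C8 bears an amide group beside its methyl group. Both carbons are stereocentres as drawn.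

Electronic energies in the gas phase, barriers from the separated molecules; both levels on geometries from B3LYP-D3(BJ)/def2-SVP. Between B3LYP/def2-SVP and B3LYP-D3(BJ)/def2-SVP this step's barrier moves by -7.0 kcal/mol: from 74.4 kcal/mol to 67.4 kcal/mol. Among the 189 steps of its class computed alike the median move is -7.1 kcal/mol; between -8.6 kcal/mol and -5.6 kcal/mol lie eight of ten: this step lies inside that span. Add the class's median to a barrier at B3LYP/def2-SVP: in eight of ten or more of these steps the sum lay within 1.5 kcal/mol of the barrier at B3LYP-D3(BJ)/def2-SVP; on a next step of the class allow for as much. This step's own sum, 67.3 kcal/mol, misses its barrier at B3LYP-D3(BJ)/def2-SVP by 0.1 kcal/mol: within the allowance; with nothing added the two barriers lie 7.0 kcal/mol apart; this step is one of the 189 steps counted.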